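A: How much does the barrier of this ring-forming step depend on the level of theory?

B: Start with the bonds, in `[CH:1]#[N+:2][CH2-:5].CC[N:7]=[C:3](C)C>>CC[N:7]1[CH2:5][N:2]=[CH:1][C:3]1(C)C`. Two bonds have to be made, C1-C3 and C5-N7. C3-N7 drops to a single bond, C1-N2 drops from a triple to a double bond, and no bond is broken outright. In `[CH:1]#[N+:2][CH2-:5]`, N2 carries a formal plus charge and C5 a formal minus charge, and these two atoms and C1 make up the three-atom unit, with C1 and C5 as its ends. The partner `CC[N:7]=[C:3](C)C` brings the double bond between C3 and N7. The product `CC[N:7]1[CH2:5][N:2]=[CH:1][C:3]1(C)C` is a five-membered ring of C1, N2, C5, N7 and C3. The step drawn here, read from left to right, is a 1,3-dipolar cycloaddition of a nitrile ylide to an imine.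

The saddle point and the minima on both sides were optimised at B3LYP-D3(BJ)/def2-SVP in the gas phase. Every other level is a single point on those structures. That leaves two open questions for each level. Which way does it shift the barrier, and by how much? For a start, barriers are counted from the separated molecules; unless something else is named they are given in electronic energy, in the gas phase, at B3LYP-D3(BJ)/def2-SVP.

Take the shifts in turn. The first single point keeps the functional of the geometry's own level and exchanges the basis set. In electronic energy in the gas phase, the change from B3LYP-D3(BJ)/def2-SVP to B3LYP-D3(BJ)/6-31G(d)//B3LYP-D3(BJ)/def2-SVP lowers the barrier, counted from the separated molecules, by 1.6 kcal/mol. Next comes a second functional on that same basis set. In electronic energy in the gas phase, the change from B3LYP-D3(BJ)/def2-SVP to M06-2X/6-31G(d)//B3LYP-D3(BJ)/def2-SVP moves the barrier, counted from the separated molecules, by 0.3 kcal/mol, which counts as about the same. Then a third functional, on the basis set of the geometry's own level. In electronic energy in the gas phase, the change from B3LYP-D3(BJ)/def2-SVP to ωB97X-D/def2-SVP//B3LYP-D3(BJ)/def2-SVP raises the barrier, counted from the separated molecules, by 2.4 kcal/mol. Keep that third functional and exchange the basis set once more. In electronic energy in the gas phase, the change from B3LYP-D3(BJ)/def2-SVP to ωB97X-D/def2-TZVP//B3LYP-D3(BJ)/def2-SVP raises the barrier, counted from the separated molecules, by 4.6 kcal/mol. The list closes with a fourth functional on that same basis set. In electronic energy in the gas phase, the change from B3LYP-D3(BJ)/def2-SVP to ωB97M-V/def2-TZVP//B3LYP-D3(BJ)/def2-SVP raises the barrier, counted from the separated molecules, by 2.6 kcal/mol.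

Now the barriers themselves, in the same order. The starting point for all of this is a 6.7 kcal/mol barrier in electronic energy above the separated molecules at B3LYP-D3(BJ)/def2-SVP in the gas phase. The exchanged basis set yields a 5.1 kcal/mol barrier in electronic energy above the separated molecules at B3LYP-D3(BJ)/6-31G(d)//B3LYP-D3(BJ)/def2-SVP in the gas phase. For the second functional, the calculation has a 6.4 kcal/mol barrier in electronic energy above the separated molecules at M06-2X/6-31G(d)//B3LYP-D3(BJ)/def2-SVP in the gas phase. The third functional shows a 9.1 kcal/mol barrier in electronic energy above the separated molecules at ωB97X-D/def2-SVP//B3LYP-D3(BJ)/def2-SVP in the gas phase. With its other basis set, that functional comes out at an 11.3 kcal/mol barrier in electronic energy above the separated molecules at ωB97X-D/def2-TZVP//B3LYP-D3(BJ)/def2-SVP in the gas phase. The fourth functional closes the list with a 9.3 kcal/mol barrier in electronic energy above the separated molecules at ωB97M-V/def2-TZVP//B3LYP-D3(BJ)/def2-SVP in the gas phase.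

And the whole step, from the two reactants to the ring? The geometry's own level has a reaction energy of -59.2 kcal/mol in electronic energy between the separate, relaxed molecules of the two sides at B3LYP-D3(BJ)/def2-SVP in the gas phase. The exchanged basis set yields a reaction energy of -60.9 kcal/mol in electronic energy between the separate, relaxed molecules of the two sides at B3LYP-D3(BJ)/6-31G(d)//B3LYP-D3(BJ)/def2-SVP in the gas phase. The second functional shows a reaction energy of -68.3 kcal/mol in electronic energy between the separate, relaxed molecules of the two sides at M06-2X/6-31G(d)//B3LYP-D3(BJ)/def2-SVP in the gas phase. The third functional comes out at a reaction energy of -68.2 kcal/mol in electronic energy between the separate, relaxed molecules of the two sides at ωB97X-D/def2-SVP//B3LYP-D3(BJ)/def2-SVP in the gas phase. Its other basis set brings a reaction energy of -62.7 kcal/mol in electronic energy between the separate, relaxed molecules of the two sides at ωB97X-D/def2-TZVP//B3LYP-D3(BJ)/def2-SVP in the gas phase. The fourth functional closes with a reaction energy of -64.3 kcal/mol in electronic energy between the separate, relaxed molecules of the two sides at ωB97M-V/def2-TZVP//B3LYP-D3(BJ)/def2-SVP in the gas phase.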